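Which bonds have to be made and broken in `C[B:1](C)[C@H:5]1[CH:8]=[CH:6][CH:2]=[C:7]1c1ccccc1>>C[B:1](C)[C@@:7]1(c2ccccc2)[CH:5]=[CH:8][CH:6]=[CH:2]1`, and how high is the barrier of this step?

As drawn, from left to right, this step is a [1,5]-sigmatropic shift of a boryl group around a cyclopentadiene ring.

One bond forms, B1-C7, and one bond breaks, B1-C5. Four ring bonds change their order as well: C7-C2 drops to a single bond, C6-C8 drops to a single bond, C5-C8 rises to a double bond and C2-C6 rises to a double bond.

The reactant is a cyclopentadiene with two substituents. Its five ring carbons run C5, C8, C6, C2, C7 and back to C5, and its double bonds are C6-C8 and C7-C2. C5 is the saturated ring carbon. It bears one hydrogen and the dimethylboryl group, in which B1 carries two methyl groups and has three bonds in all. C5 is a stereocentre, and the reactant is drawn with one configuration there. C7 is the ring neighbour of C5 on the side away from C8 in the ring sequence. It bears the phenyl group and no hydrogen. C8, C6 and C2 each bear one hydrogen. B1 therefore passes from C5 to the adjacent ring carbon C7, and the ring keeps its five atoms. The methyl groups stay on B1, the hydrogen stays on C5 and the phenyl group stays on C7.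

The product is again a cyclopentadiene, with the double bonds C5-C8 and C2-C6. C7 is its saturated ring carbon and bears B1 and the phenyl group.

Geometries from B3LYP-D3(BJ)/def2-SVP; on them electronic energies in the gas phase, barriers from the reactant at its lowest located minimum. -2.2 kcal/mol: by so much this step's barrier moves from B3LYP-D3(BJ)/def2-SVP, 9.6 kcal/mol, to ωB97M-V/def2-TZVP, 7.4 kcal/mol. Eight of ten of the 44 steps of its class computed alike show a move between -2.3 kcal/mol and -0.5 kcal/mol, with a median of -1.2 kcal/mol: this step lies inside that span. Add the class's median to a barrier at B3LYP-D3(BJ)/def2-SVP: in eight of ten or more of these steps the sum lay within 1.1 kcal/mol of the barrier at ωB97M-V/def2-TZVP; on a next step of the class allow for as much. On this step itself 9.6 kcal/mol with the median added gives 8.4 kcal/mol, 1.0 kcal/mol from the 7.4 kcal/mol at ωB97M-V/def2-TZVP: within that allowance; taken as it is, the barrier at B3LYP-D3(BJ)/def2-SVP misses that at ωB97M-V/def2-TZVP by 2.2 kcal/mol; this step is itself among the 44 steps counted.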